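`C[C:1]1(C)[O:7][CH:4]=[C:2]1c1ccco1`

Student: What changes in the opening of this four-membered ring when the group on C2 is 2-furyl in place of propanoyl?

Tutor: Start with what both reactions share. Each begins from a four-membered ring of C1, O7, C4 and C2, with two methyl groups on C1 and a double bond between C4 and C2. Here is the 2-furyl member as drawn: `C[C:1]1(C)[O:7][CH:4]=[C:2]1c1ccco1>>C[C:1](C)=[C:2](c1ccco1)[CH:4]=[O:7]`. The propanoyl member starts from `CCC(=O)[C:2]1=[CH:4][O:7][C:1]1(C)C` and opens in the same way. O7-C1 breaks and the ring is gone. O7-C4 rises to a double bond, C2-C1 rises to a double bond, and C4-C2 drops to a single bond.

The one thing that differs is the group on C2. No bond to C2 is drawn as breaking, but C2 is bonded to C1, and C1 is one end of the bond that breaks. The group therefore stands next to an atom that loses a bond. That leaves several open questions. Does the change reach the barrier, and by how much? How long is the breaking bond at each saddle point? What charge sits on each of its ends? Where does each step end?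

Take the barrier to begin with. The level here is ωB97M-V/def2-TZVP//B3LYP-D3(BJ)/def2-SVP in the gas phase and the kind of energy electronic energy, save where another is named; a barrier is measured from the reactant at its lowest located minimum. On that footing, going from the propanoyl member to the 2-furyl member raises the barrier in electronic energy above the reactant at its lowest located minimum at ωB97M-V/def2-TZVP//B3LYP-D3(BJ)/def2-SVP in the gas phase by 4.5 kcal/mol, from 23.5 kcal/mol to 28.0 kcal/mol.

Now look inside the two transition states. For what comes next, the charges are IAO charges and the bond orders are of Wiberg's kind, in the IAO basis, at B3LYP-D3(BJ)/def2-SVP. The bond to look at is the one that breaks. O7-C1 at the transition state of the propanoyl member, 2.13 Å, is longer than that bond at the transition state of the 2-furyl member, 2.09 Å.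

Then come the ends of that bond, beginning with the atom bonded to C2. For this atom, the charge on C1 at the transition state of the propanoyl member, 0.31 e, is more positive than that at the transition state of the 2-furyl member, 0.28 e. At the other end, the charge on O7 at the transition state of the propanoyl member, -0.45 e, and that at the transition state of the 2-furyl member, -0.45 e, are about the same.

Where does each saddle point stand along its path? The transition state of the propanoyl member is late, and the transition state of the 2-furyl member is central.

Next comes the end of the step, the ring-opened product of each member. Here the reaction energy in electronic energy between the reactant and the product, each at its lowest located minimum at ωB97M-V/def2-TZVP//B3LYP-D3(BJ)/def2-SVP in the gas phase for the 2-furyl member, -16.7 kcal/mol, is lower than that for the propanoyl member, -12.9 kcal/mol.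

The method that produced the geometries gives barriers of its own, and there the barrier in electronic energy above the reactant at its lowest located minimum at B3LYP-D3(BJ)/def2-SVP in the gas phase for the 2-furyl member, 24.2 kcal/mol, is higher than that for the propanoyl member, 19.7 kcal/mol.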